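Question: for the step `C/[C:7](N)=[C:9](/C)[CH2:4][CH:2]=O>>C[C@@:7](N)([CH:2]=O)[C:9](C)=[CH2:4]`, what does a forecast from the structures alone say about the barrier, the two partial bond lengths and the look of the transition state, and what does the calculation give for each?

The forecaster thought at once of a shift of the formyl carbon along a three-carbon allylic frame. Read off the drawn structures, the reactant `C/[C:7](N)=[C:9](/C)[CH2:4][CH:2]=O` carries the aldehyde carbon C2 on the methylene carbon C4, and the product `[CH2:4]=[C:9](C)[C@:7](C)(N)[CH:2]=O` carries it on C7, the carbon that also bears the amino group and a methyl group. C4-C2 breaks and C7-C2 forms. C7-C9 drops to a single bond, and C4-C9 rises to a double bond. The reacting atoms C2, C4, C9 and C7 form a ring of four atoms at the transition state.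

The forecaster reasoned that a thermal shift of a carbon group through one such four-atom arrangement would be an electronically disfavoured path. It expected a cost approaching that of splitting a carbon-carbon single bond, tempered by the partial new bond. The amino group on C7 was thought to push electrons into the allylic fragment during the shift, and the forecaster judged that this push would trim the barrier without making the step easy. The forecaster argued that the product should be the less stable side, since it thought that an enamine double bond would be traded for a terminal alkene while a fully substituted carbon was built. From that the forecaster inferred that the forming bond should still be the longer of the two at the saddle point (a mistaken inference, since by Hammond's postulate an uphill step points to a later saddle point with a shorter forming bond), and it pictured both partial bonds as stretched in the way a migrating trigonal carbon would bridge two termini. The transition state as a whole should, in the forecaster's view, be called central.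

Now the geometry. In the optimised reactant the bond to be given up appears as C4-C2 at 1.51 Å at the reactant end of the path. The saddle point shows C4-C2 at 2.03 Å at the transition state. On this breaking distance, the forecast of 2.10 Å for C4-C2 came out 0.07 Å too long, which counts as a hit. The new bond is found as C7-C2 at 2.03 Å, and the product end of the path has C7-C2 at 1.54 Å at the product end of the path. The blind forecast of 2.30 Å for C7-C2 at the transition state came out 0.27 Å too long.

The next question is how far the bonds have come. A convention is needed: by bond order is meant the Wiberg bond order in the IAO basis, by charge the IAO charge, at B3LYP-D3(BJ)/def2-SVP. The two bonds to C2 have a C7-C2 bond order of 0.43 at the transition state and a C4-C2 bond order of 0.46. The allylic frame carries a C4-C9 bond order of 1.28 and a C7-C9 bond order of 1.21. In terms of progress, the two forming and breaking bonds have made 50% of their change in bond order on average. Regarding the position of the saddle point, the blind forecast that the transition state would be central holds: the saddle point is central. As to the course of the path, the path has a single stage.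

Energies come last, and their convention is stated once: what follows is electronic energy at ωB97M-V/def2-TZVP on geometries from B3LYP-D3(BJ)/def2-SVP in the gas phase wherever nothing else is named, with each barrier counted from the minimum at the reactant end of the path. The two minima are linked by a reaction energy in electronic energy between the minima at the two ends of the path at ωB97M-V/def2-TZVP//B3LYP-D3(BJ)/def2-SVP in the gas phase that comes to 6.2 kcal/mol. The calculation finds a barrier of 63.8 kcal/mol in electronic energy above the minimum at the reactant end of the path at ωB97M-V/def2-TZVP//B3LYP-D3(BJ)/def2-SVP in the gas phase. For the height of this step, the blind forecast of 39.0 kcal/mol for the barrier in electronic energy above the minimum at the reactant end of the path at ωB97M-V/def2-TZVP//B3LYP-D3(BJ)/def2-SVP in the gas phase came out 24.8 kcal/mol too low.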